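The bonds to be made and broken stand in `COC[C:6]1([Se@@:9](C)=[O:1])CCCC[CH2:3]1>>COC[C:6]1=[CH:3]CCCC1.C[Se:9][OH:1]`: H3-O1 forms, while H3-C3 and C6-Se9 break. As drawn, from left to right, this step is a selenoxide syn elimination. The reactant `COC[C:6]1([Se@@:9](C)=[O:1])CCCC[CH2:3]1` is built on a ring of six carbon atoms, in which C6 and C3 are neighbours and four further methylene groups complete the ring. C6 is a quaternary centre: besides its two ring neighbours, it carries a methoxymethyl group and Se9. Se9 bears a methyl group and O1, which is drawn doubly bonded to it. C3 is itself a methylene carbon, and H3 is one of its two hydrogens. H3 passes from C3 to O1, and Se9 leaves C6 with O1 attached. C3-C6 rises to a double bond. The new double bond makes `COC[C:6]1=[CH:3]CCCC1` a cyclohexene, in which C3 bears one hydrogen and C6 keeps no bond to selenium. In the other product, `C[Se:9][OH:1]`, Se9 holds its methyl group and a single bond to O1, and O1 carries the former H3. Geometries from B3LYP-D3(BJ)/def2-SVP; on them electronic energies in the gas phase, barriers from the reactant at its lowest located minimum. +2.4 kcal/mol: by so much this step's barrier moves from B3LYP-D3(BJ)/def2-SVP, 21.4 kcal/mol, to B3LYP-D3(BJ)/def2-TZVP, 23.8 kcal/mol. In its class the 151 steps computed alike have a median move of +2.6 kcal/mol; eight of ten are found in the span from +1.6 kcal/mol to +3.2 kcal/mol: this step lies inside that span. The B3LYP-D3(BJ)/def2-TZVP barrier of a next step computed alike is estimated from its B3LYP-D3(BJ)/def2-SVP barrier by adding the class's median, and 1.0 kcal/mol is the allowance: in the class itself that held for eight of ten or more of the steps. Before anything is added, this step's two barriers stand 2.4 kcal/mol apart; after the median is added the sum, 24.0 kcal/mol, stands 0.2 kcal/mol away, within the allowance. The 151 steps counted include this step.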